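`CC(C)(C)[C:1]#[N+:7][N-:5][CH:10]=[C:8](C)[CH3:2]`

H2-C1 has to be made and H2-C2 has to be broken in the reaction `CC(C)(C)[C:1]#[N+:7][N-:5][CH:10]=[C:8](C)[CH3:2]>>CC(C)(C)/[CH:1]=[N:7]/[N:5]=[CH:10]\[C:8](C)=[CH2:2]`. As drawn, from left to right, this step is a [1,6] shift of hydrogen from a methyl group, cis to the dipole on the far carbon of the vinyl group, to the nitrile carbon of an N-vinyl nitrile imine, giving an azine. This shift is one of two rival steps of this nitrile imine, and this calculation does not show it to beat the other, ring closure to a 4H-pyrazole. The reactant is an overall neutral molecule with two formal charges: N7 bears the positive one and N5 the negative one. Its chain of six atoms, C2, C8, C10, N5, N7 and C1, runs from the carbon that gives up H2 to the carbon that takes it. C1 is triply bonded to N7, carries a tert-butyl group and has no hydrogen. In the reactant it has two neighbours, N7 and the central carbon of the tert-butyl group. C10 carries one hydrogen and is doubly bonded to C8. C8 carries two methyl groups, and C2 is the carbon of one of them, with H2 among its three hydrogens. The product is an azine with no formal charges. H2 passes from C2 to C1, which then has three neighbours. N7-C1 is drawn as a double bond on this side, where the reactant has a triple bond. C10-N5 rises to a double bond, and C8-C10 drops to a single bond. C2-C8 rises to a double bond, which makes C2 a methylene end with two hydrogens. Both levels are run on one set of geometries, from B3LYP-D3(BJ)/def2-SVP; all energies are electronic energies in the gas phase; a reaction energy is the difference between the reactant and the product, each at its lowest located minimum. At M06-2X/def2-TZVP this step's reaction energy is -21.6 kcal/mol; at ωB97M-V/def2-TZVP it is -24.4 kcal/mol; that is a shift of -2.8 kcal/mol. Within the class, over 99 counted steps, the same change of level shifts the reaction energy by -3.7 kcal/mol in the median, by -5.1 kcal/mol to -2.9 kcal/mol in eight of ten; among those counted, this step lies over that span. For a further step in this class, take 3.7 kcal/mol off its reaction energy at M06-2X/def2-TZVP to estimate the one at ωB97M-V/def2-TZVP, give or take 1.4 kcal/mol, that span's farthest reach from its median; that margin is on the change of level alone. Worked on this step, -21.6 kcal/mol less 3.7 kcal/mol makes -25.3 kcal/mol, where ωB97M-V/def2-TZVP gives -24.4 kcal/mol, a gap of 0.9 kcal/mol, inside the margin; without the median shift the two values lie 2.8 kcal/mol apart; since the margin is the span's longer side, a step beyond the end nearer the median can still lie inside it.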